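What has to change for `[H][H]` to add to `[H]/N=C(/[C-]=[NH2+])C(C)(N)N`? Three things can be read off the structures `[H]/[N:6]=[C:8](\C(C)(N)N)[C-:9]=[NH2+:4]` and `[H][H]`, with the atoms of dihydrogen here called Ha and Hb. Ha-Hb breaks. C9-Hb forms. N6-Ha forms. The drawn skeleton shifts as well: C8-N6 drops to a single bond, C8-C9 rises to a double bond, N4-C9 drops to a single bond, and the formal charges on C9 and N4 are gone in `CC(N)(N)/[C:8](=[CH:9]\[NH2:4])[NH2:6]`.

Which atoms take part at the saddle point? They are Ha, Hb, C9, C8 and N6, and there the reacting atoms form a ring of five atoms.

How high is the climb, and how firmly does its value stand? A barrier means something only once its convention is fixed. Here the level is B3LYP-D3(BJ)/def2-SVP in the gas phase and the energies are given in electronic energy, unless something else is named; a barrier is counted from the separated molecules. The other levels are single points on the structures optimised at that level.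

What must be known next is how the value responds when the level is exchanged. Take the neighbouring level, the one whose name differs by the dispersion term. The calculation gives this shift: in electronic energy in the gas phase, the change from B3LYP-D3(BJ)/def2-SVP to B3LYP/def2-SVP//B3LYP-D3(BJ)/def2-SVP raises the barrier, counted from the separated molecules, by 2.9 kcal/mol.

And what of the level whose name differs throughout? For this step the calculation finds that in electronic energy in the gas phase, the change from B3LYP-D3(BJ)/def2-SVP to M06-2X/def2-TZVP//B3LYP-D3(BJ)/def2-SVP raises the barrier, counted from the separated molecules, by 8.3 kcal/mol.

Which barriers, then, belong to this one saddle point? According to the calculation, with the saddle point and the minima on both sides kept as optimised at B3LYP-D3(BJ)/def2-SVP, the barrier in electronic energy above the separated molecules in the gas phase comes to 15.3 kcal/mol at B3LYP-D3(BJ)/def2-SVP, 18.2 kcal/mol at B3LYP/def2-SVP and 23.6 kcal/mol at M06-2X/def2-TZVP.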